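The bonds to be made and broken are read from the reaction as drawn, `O=[C:1]=[CH:9]F.C1C[CH:3]=[CH:6]O1>>O=[C:1]1[C@@H:9](F)[C@H:6]2OCC[C@@H:3]12`: C9-C6 and C1-C3 form, while C9-C1 and C3-C6 each drop to a single bond. The step drawn here, read from left to right, is a [2+2] cycloaddition of a ketene with an alkene to a cyclobutanone. On the left stands fluoroketene, whose C1 carries the carbonyl oxygen and whose C9 carries one fluorine and one hydrogen. Its partner is a five-membered ring of four carbons and one oxygen, with the double bond between C3 and C6; C6 bears the ring oxygen and one hydrogen, and C3 bears a ring methylene and one hydrogen. On the right stands a single bicyclic ketone, in which the four-membered ring C1, C9, C6, C3 shares the C3-C6 edge with the five-membered ring. C9, C6 and C3 are drawn there with defined configuration.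

Both levels are run on one set of geometries, from B3LYP-D3(BJ)/def2-SVP; reaction energies are differences between the separate, relaxed molecules of the two sides; the energies are electronic, in the gas phase. This step's reaction energy is -39.5 kcal/mol at B3LYP-D3(BJ)/def2-SVP and -33.2 kcal/mol at B3LYP-D3(BJ)/def2-TZVP; that is a shift of +6.3 kcal/mol. In this class, with 85 steps counted, the shift has a median of +6.3 kcal/mol, eight of ten from +5.6 kcal/mol to +7.1 kcal/mol; among those counted, this step lies inside that span. For a further step in this class, the reaction energy at B3LYP-D3(BJ)/def2-TZVP is estimated as the one at B3LYP-D3(BJ)/def2-SVP plus 6.3 kcal/mol, usually to within 0.8 kcal/mol, that span's farthest reach from its median; it is the shift's spread that the margin measures: how near either level comes to the true value is another matter. On this step -39.5 kcal/mol plus 6.3 kcal/mol gives -33.2 kcal/mol, which is the value computed at B3LYP-D3(BJ)/def2-TZVP to the tenth.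

How often such an estimate holds was counted on some computed cases of the class; for further cases it may hold less often.

With the geometries unchanged, a better level, ωB97M-V/def2-TZVP, gives this step a reaction energy of -40.3 kcal/mol.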